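The alcohol `C[CH2:8][OH:7]` has a methyl group on C8; the same carbon bears H8 and O7, and O7 bears H7. The aldehyde `Clc1ccccc1[CH:4]=[O:2]` has C4 double-bonded to O2 and joined to a benzene ring, and the ring carbon next to that attachment bears a chlorine. As drawn, the two partners react as `C[CH2:8][OH:7].Clc1ccccc1[CH:4]=[O:2]>>C[CH:8]=[O:7].Clc1ccccc1[CH2:4][OH:2]`. The step drawn here, read from left to right, is an uncatalysed transfer of two hydrogens from an alcohol to a carbonyl group. H8 passes from C8 to C4, and H7 passes from O7 to O2. H8-C8 and O7-H7 break, while H8-C4 and H7-O2 form. In the drawing, C8-O7 rises to a double bond and C4-O2 drops to a single bond.

From the structures one would expect both hydrogens to cross at a single saddle point, with no intermediate on the way. The forecaster reasoned that H8 would have to leave a neutral carbon and arrive at a carbonyl carbon of modest polarization. That should put the barrier above those of catalysed transfers. The methyl group on C8 and the chlorine on the ring should each help only modestly. The forecaster expected H7 to shift with little resistance, so O7-H7 should change before H8-C4. The forecaster assumed a roughly thermoneutral step, so the transition state should sit near the middle of the path.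

The setting, unless another is named: electronic energy, B3LYP-D3(BJ)/def2-SVP, the gas phase, with a barrier measured from the complex of the two partners. The bond orders are of Wiberg's kind, in the IAO basis and the charges are IAO charges. The two new bonds to watch are H8-C4 and H7-O2: once 25% of the stretch of the path in which the bonds change lies behind, the electronic energy at B3LYP-D3(BJ)/def2-SVP in the gas phase has come to 14.9 kcal/mol above the complex of the two partners; H8-C4 measures 1.70 Å (bond order 0.11), H7-O2 measures 1.51 Å (0.15), H8-C8 measures 1.12 Å (0.82), O7-H7 measures 0.99 Å (0.72).

Where does the transition state lie? 49% of the stretch of the path in which the bonds change lies before the transition state. The blind forecast that the transition state would be central holds: judged by how far the bond changes have come at the transition state, 50% on average (under 40% early, over 60% late), the transition state is central; the per cent of the stretch says where it lies on the way, which is another measure.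

How high is the barrier at that point? The calculation gives a barrier that comes to 32.2 kcal/mol in electronic energy above the complex of the two partners at ωB97M-V/def2-TZVP//B3LYP-D3(BJ)/def2-SVP in the gas phase. The path's own energies give a barrier that comes to 27.7 kcal/mol in electronic energy above the complex of the two partners at B3LYP-D3(BJ)/def2-SVP in the gas phase. The blind forecast of 45.0 kcal/mol for the barrier in electronic energy above the complex of the two partners at B3LYP-D3(BJ)/def2-SVP in the gas phase lies 17.3 kcal/mol over the calculated value.

Do the bonds change together or one after the other? At the transition state, H8-C4, H7-O2, H8-C8 and O7-H7 are about equally far along. O7-H7 has made half of its change by 50% of the stretch of the path in which the bonds change, and H8-C4 has made half of its change by 49% of that stretch. As to the sequence, the blind forecast that O7-H7 would change before H8-C4 along the path stays open: the calculation does not settle it. The forecast that the path would run in one stage holds: the path has a single stage.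

The bonds to watch from here are H8-C8 and O7-H7: once 96% of the stretch of the path in which the bonds change lies behind, the electronic energy at B3LYP-D3(BJ)/def2-SVP in the gas phase has come to 8.1 kcal/mol above the complex of the two partners; H8-C4 measures 1.11 Å (bond order 0.88), H7-O2 measures 0.98 Å (0.76), H8-C8 measures 1.95 Å (0.05), O7-H7 measures 1.62 Å (0.11). The point at 96% of that stretch is not the path's end: its energy stands 8.7 kcal/mol above the minimum at the product end of the path. The step closes with a reaction energy that comes to -0.6 kcal/mol in electronic energy between the minima at the two ends of the path at B3LYP-D3(BJ)/def2-SVP in the gas phase.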